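Look first at what sits around the reacting atoms in `C([CH:3]=[CH2:7])N(c1noc(C2CC2)[c:4]1)C(n1ccc2cc(ccc21)Oc1c2C[C@H](NCc2ncn1)C)=O>>c12ccc(Oc3c4c(CN[C@H](C)C4)ncn3)cc2ccn1C(N1c2[c:4](c(C3CC3)on2)[C@H:3](C1)[CH2:7])=O`. C4 is a ring carbon of the isoxazole, and it bears the unpaired electron. One neighbour of C4 carries the cyclopropyl group. The other neighbour carries a nitrogen, and that nitrogen holds both the allyl group and a carbonyl group bonded to the indole nitrogen. In the allyl group, C3 is the internal alkene carbon and C7 is the terminal methylene.

Which bonds change? C3-C4 forms, and C7-C3 drops to a single bond. In the product the unpaired electron sits on C7. The change drawn is a closure of a five-membered ring by an aryl radical on an allyl group.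

What should all that cost? The forecaster reasoned that a radical on such a ring should be very reactive. It thought that trading the pi bond for a strong sigma bond should release much energy and give an early transition state with a long forming bond. The forecaster also expected two features to add to the barrier. The exocyclic bonds of a five-membered ring should splay outward, so the tether would have to reach further. The urea nitrogen should prefer planarity, and the indole carbonyl group should limit how the allyl arm can orient. The tight ring closure should keep the forming bond from growing very long.

Now the transition state: how long is the forming bond? The computation shows C3-C4 of length 2.28 Å in the transition state, against C3-C4 measuring 1.51 Å at the path's product end. The blind forecast of 2.29 Å for C3-C4 at the saddle ended up 0.01 Å too long. For the other bond, set three structures side by side: C7-C3 measuring 1.32 Å at the path's start, C7-C3 measuring 1.35 Å at the transition state and C7-C3 measuring 1.49 Å at the product end of the path.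

How high is the barrier? Coordinates and energies rest on a neural network potential named OrbMol v2. Note that values are gas-phase electronic energy, measured from the path's first minimum. The calculation gives this closure a 3.3 kcal/mol barrier. The blind guess of 7.5 kcal/mol for the barrier proved 4.2 kcal/mol too high. And where does the step finish? It comes out with a reaction energy of -34.9 kcal/mol, between the minima at either end. A single initial conformer lies behind the barrier. The potential stands in for ωB97M-V/def2-TZVPD.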